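Question: which bonds does the step `CCO/[C:4]([CH3:2])=[CH:9]/[C:8](C)=[O:7]>>CCO[C:4](=[CH2:2])/[CH:9]=[C:8](/C)[OH:7]` make and break, and what does the calculation give for it?

The step drawn here, read from left to right, is a [1,5] sigmatropic shift of hydrogen from a methyl group, cis to the carbonyl group, to the oxygen of an enone or enal, giving a dienol.

On the left stands the enone `CCO/[C:4]([CH3:2])=[CH:9]/[C:8](C)=[O:7]`. C8 is its carbonyl carbon, double-bonded to O7, and C4 and C9 are the two carbons of its carbon-carbon double bond. An ethoxy group sits on C4, and a second methyl group sits on C8. The methyl carbon C2 carries H2, the hydrogen that shifts, and C9 carries a single hydrogen. On the right stands the dienol `[CH2:2]=[C:4](/[CH:9]=[C:8](/C)[OH:7])OCC`, an isomer of the enone, in which O7 bears the former H2 as a hydroxyl group and C2 is a methylene end. The new bond on the product side is H2-O7, and the bond that is gone is H2-C2. Along the chain from C2 to O7, C2-C4 rises to a double bond, C4-C9 drops to a single bond, C9-C8 rises to a double bond, and C8-O7 drops to a single bond.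

For both reaction energies the reactant side's energy is taken off the product side's: a difference between the reactant and the product, each at its lowest located minimum; in this class one molecule becomes another; the geometries, the harmonic frequencies and the energies all come from one level, B3LYP-D3(BJ)/def2-SVP in the gas phase. This step has an electronic reaction energy of 9.3 kcal/mol; with zero-point energy it stands at 10.1 kcal/mol: a correction of +0.8 kcal/mol. Every vibration keeps some energy even at absolute zero, its zero-point energy; the number of molecules stays the same, so no free motion is traded for vibration: the correction comes from vibrations that have grown stiffer or softer. Over 14,077 computed steps of every class in which one molecule becomes another (up to 26 non-hydrogen atoms), around a median of 0.0 kcal/mol, four in five of the corrections lie from -0.9 kcal/mol to +1.8 kcal/mol; where no class is known, nothing is added to the electronic reaction energy; keep a margin of 1.8 kcal/mol. Counting this class alone, 153 steps give a median correction of +0.8 kcal/mol, four in five between +0.5 kcal/mol and +1.0 kcal/mol; this step lies inside that range. The class's rule gives a further step's reaction energy with zero-point energy as its electronic reaction energy plus 0.8 kcal/mol, give or take 0.3 kcal/mol, that range's farthest reach from its median; neither margin says how accurate a reaction energy is at this level: each measures the spread of the correction. Worked on this step, the rule by the count of molecules keeps 9.3 kcal/mol; computed: 10.1 kcal/mol; 0.8 kcal/mol apart, inside the count's margin of 1.8 kcal/mol. The class's rule on this step: 9.3 kcal/mol plus 0.8 kcal/mol gives 10.1 kcal/mol, which is the computed value to the tenth; the nearer estimate is the class's.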